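Put yourself where the forecaster stood, with only this drawing in front of you: `CC(C)(C)O[C@:10](Oc1ccccc1)([N@@H+:1](C1CC1)[C@@H](c1ccc(Cl)cc1)c1ccc(-c2cn[nH]c2)cc1)[O-:5].c1[nH:6][c:8](ccc1)=[O:11]>>[OH:5][C@@:10]([N:1]([C@@H](c1ccc(cc1)Cl)c1ccc(cc1)-c1cn[nH]c1)C1CC1)(OC(C)(C)C)Oc1ccccc1.c1[n:6][c:8]([OH:11])ccc1`. What catches your eye? The forecaster thought of a shuttle at once: the pyridone should hand over one proton and take up another. The change drawn is a proton relay by way of 2-pyridone which converts a zwitterionic tetrahedral adduct into the neutral one.

Read the labels with me before we go on. C10 carries O5, which bears the negative charge, and N1, which bears the positive charge and H1. C10 also carries a tert-butoxy group and a phenoxy group. In the pyridone, H6 sits on the ring nitrogen N6, and O11 is the oxygen on C8. Two bonds form, O5-H6 and H1-O11, and two break, N1-H1 and N6-H6.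

What should all this cost? The forecaster argued that charges separated on nearby atoms should be very costly in the gas phase. It reasoned that the alkoxide oxygen should be a very strong base and the ammonium nitrogen a strong acid. The forecaster reasoned that the reactants should hold both protons in short, strong contacts. It concluded that the heavy atoms would need only a slight squeeze. From that squeeze the forecaster judged the barrier.

And what about the lengths around H6 in the transition state? The forecaster reasoned that O5 should pull hard on H6 and that the bond from N6 to H6 should be polarized. It pictured H6 close to shared between those two atoms, with H6 nearer N6.

Now you can put those thoughts beside the calculation. Counting starts at the minimum at the start of the path, in gas-phase electronic energy; at the reactant end the molecules form one complex. The neural network potential OrbMol v2 provided both geometries and energies.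

How high is the climb? The computation gives a barrier of 8.4 kcal/mol. The blind forecast of 3.0 kcal/mol for the barrier proved 5.4 kcal/mol too low. The step as a whole comes with a reaction energy of 1.4 kcal/mol, from one end of the path to the other, with the products still together as one complex. One conformer and arrangement of the partners was followed, and a lower one is not ruled out.

Turn next to the geometry, and begin with the two pictures on either side of the saddle point. In the reactants you find N1-H1 of length 1.04 Å at the path's reactant end and an N6-H6 distance of 1.04 Å at the start of the path. In the products you find O5-H6 of length 0.99 Å at the path's end and an H1-O11 distance of 0.99 Å at the product end of the path. Keep those four distances in mind as reference values.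

What happens to H1 in the transition structure? The optimised structure shows N1-H1 at 1.23 Å at the saddle and an H1-O11 distance of 1.29 Å at the transition state. Distances are one measure, and bond orders are another. The Wiberg bond orders are those of GFN2-xTB. For the same proton you read N1-H1 with a bond order of 0.51 in the transition structure and H1-O11 with a bond order of 0.37.

What about the heavy atoms around the two protons? Three bonds of that frame carry numbers here: C10-O5 with a bond order of 1.08, N1-C10 with a bond order of 0.85 and O11-C8 with a bond order of 1.29.

That leaves H6, the proton the forecaster pictured in such detail. Its two bonds show O5-H6 with a bond order of 0.68 and N6-H6 with a bond order of 0.17. Now for its distances, taking the oxygen side to begin with. The computed structure has O5-H6 of length 1.04 Å in the transition structure. The forecast of 1.33 Å for O5-H6 ended up 0.29 Å too long. On the nitrogen side, the same structure has N6-H6 of length 1.57 Å in the transition state. The forecast of 1.18 Å for N6-H6 came out 0.39 Å too short. The potential was trained to match ωB97M-V with def2-TZVPD. To match DFT on steps of this kind, the energy of the saddle point was lowered by three tenths of a kcal/mol. The electronic energies hold no zero-point energy, while a hydrogen moves in this step.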